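Which bonds change in the step `CC(C)C/[C:6]([CH2:5]C(C)C)=[O+:2]/[O-:3]>>CC(C)C/[C:6](=[CH:5]/C(C)C)[O:2][OH:3]`, and what stands at its reacting atoms? H5-O3 has to be made and H5-C5 has to be broken. As drawn, from left to right, this step is a 1,4-shift of a hydrogen from the syn alkyl group of a carbonyl oxide to its end oxygen. The reactant is a carbonyl oxide: C6 is doubly bonded to O2, O2 carries a formal positive charge, and its neighbour O3, the end oxygen, carries a formal negative charge. As drawn, O3 stands on the same side of the C6-O2 double bond as C5. C6 bears two isobutyl groups, and C5 is the methylene carbon of one of them, holding H5, a second hydrogen and an isopropyl group. H5 passes from C5 to O3. C6-O2 drops to a single bond and C5-C6 rises to a double bond. The product is an alkenyl hydroperoxide with no formal charges, in which O3 holds the former H5 and O2 links O3 to C6. In the drawn product, the isopropyl group on C5 and the isobutyl group on C6 stand on opposite sides of the new double bond. The zero of every barrier is the reactant at its lowest located minimum; all barriers rest on electronic energies from B3LYP-D3(BJ)/def2-SVP; the structures are the gas-phase ones throughout, and a solvent model is laid on them in single-point calculations. From the gas phase to a conductor-like polarizable continuum model of toluene this step's barrier goes from 17.8 kcal/mol to 19.3 kcal/mol, and the shift is +1.5 kcal/mol. Across the 62 steps counted in this class, the median shift of the barrier is +1.0 kcal/mol; eight of ten lie between +0.5 kcal/mol and +1.6 kcal/mol; this step belongs to those counted and lies within that span. With a further step of the class in view, add 1.0 kcal/mol to its barrier in the gas phase to estimate the one in the conductor-like model of toluene; the margin on that is 0.6 kcal/mol, the farthest that the span runs from its median; the margin is as wide as the shift scatters in the class and says nothing of a model's accuracy; at 0.6 kcal/mol the margin is over half of the median's 1.0 kcal/mol: the rule says which way the barrier shifts rather than how far. For the step at hand, 17.8 kcal/mol plus 1.0 kcal/mol gives 18.8 kcal/mol, beside 19.3 kcal/mol computed in the conductor-like model of toluene; the gap, 0.5 kcal/mol, lies inside the margin; the barrier in the gas phase, left as it is, lies 1.5 kcal/mol from the value computed in the conductor-like model of toluene.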